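Start with the open chain `CCC(=O)/[CH:7]=[CH:3]/[CH:6]=[CH:2]/COC[CH:4]=[CH2:9]`. The ketone carbonyl sits on C7, at one end of the diene made of the double bonds C3-C7 and C2-C6. The other end of that diene, C2, carries a methylene carbon, then the ether oxygen, then a second methylene carbon. This three-atom link ends at C4, and C4 with C9 makes up the end alkene. C3 and C6 carry hydrogen alone.

The whole step reads `CCC(=O)/[CH:7]=[CH:3]/[CH:6]=[CH:2]/COC[CH:4]=[CH2:9]>>CCC(=O)[C@H:7]1[CH2:9][C@H:4]2COC[C@H:2]2[CH:6]=[CH:3]1`. The step drawn here, read from left to right, is an intramolecular Diels-Alder reaction. Two bonds form, C2-C4 and C7-C9. C6-C3 rises to a double bond. C2-C6, C3-C7 and C4-C9 each drop to a single bond. The product holds a six-membered carbon ring fused to a five-membered ring that contains the oxygen. In the calculated saddle point the ring fusion is cis.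

How hard should this climb be? The forecaster reasoned that the ketone would be the diene's sole source of activation. The forecaster judged the electronic mismatch to be weak, since the alkene was neither a good donor nor a good acceptor. The forecaster expected the link to impose a cost as it closed up at the transition state. It reasoned that the diene and the carbonyl would each pay something to reach the arrangement they need. Those costs should put the barrier somewhat above a typical activated case between two separate molecules.

For the overall energy, the forecaster reasoned that turning two pi bonds into two sigma bonds should release a great deal. It thought that the lost conjugation and the new fused rings should trim that release.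

Now for the height itself. The level is ωB97M-V/def2-TZVP//B3LYP-D3(BJ)/def2-SVP in the gas phase and the energies are given in electronic energy, unless something else is named; a barrier is counted from the reactant at its lowest located minimum. The calculation arrives at a barrier in electronic energy above the reactant at its lowest located minimum at ωB97M-V/def2-TZVP//B3LYP-D3(BJ)/def2-SVP in the gas phase that comes to 25.5 kcal/mol. The blind forecast of 27.0 kcal/mol for the barrier in electronic energy above the reactant at its lowest located minimum at ωB97M-V/def2-TZVP//B3LYP-D3(BJ)/def2-SVP in the gas phase came out 1.5 kcal/mol too high, which counts as a hit.

The path has its own starting point, and from there the step shows a barrier in electronic energy above the minimum at the reactant end of the path at ωB97M-V/def2-TZVP//B3LYP-D3(BJ)/def2-SVP in the gas phase that comes to 21.6 kcal/mol.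

Next, change the method and leave the structures alone. Keeping the structures of the saddle point and of the minima on both sides as B3LYP-D3(BJ)/def2-SVP gave them, the barrier in electronic energy above the reactant at its lowest located minimum in the gas phase is 21.0 kcal/mol at B3LYP-D3(BJ)/def2-SVP, 22.8 kcal/mol at M06-2X/6-31G(d), 25.0 kcal/mol at M06-2X/def2-TZVP, 26.8 kcal/mol at ωB97X-D/def2-TZVP and 25.5 kcal/mol at ωB97M-V/def2-TZVP. The same changes can be read as shifts from the method that made the structures. Set against B3LYP-D3(BJ)/def2-SVP, M06-2X/6-31G(d)//B3LYP-D3(BJ)/def2-SVP raises the barrier, counted from the reactant at its lowest located minimum, by 1.8 kcal/mol, both in electronic energy in the gas phase. Next, set against B3LYP-D3(BJ)/def2-SVP, M06-2X/def2-TZVP//B3LYP-D3(BJ)/def2-SVP raises the barrier, counted from the reactant at its lowest located minimum, by 4.1 kcal/mol, both in electronic energy in the gas phase. And for the remaining method, set against B3LYP-D3(BJ)/def2-SVP, ωB97X-D/def2-TZVP//B3LYP-D3(BJ)/def2-SVP raises the barrier, counted from the reactant at its lowest located minimum, by 5.8 kcal/mol, both in electronic energy in the gas phase.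

Solvent comes last. Going from the gas phase to a conductor-like polarizable continuum model of toluene at B3LYP-D3(BJ)/def2-SVP, in electronic energy, moves the barrier, counted from the reactant at its lowest located minimum, by 0.1 kcal/mol, which counts as about the same, and going from the gas phase to the SMD (solvation model based on density) continuum model of toluene at B3LYP-D3(BJ)/def2-SVP, in electronic energy, moves the barrier, counted from the reactant at its lowest located minimum, by 0.3 kcal/mol, which counts as about the same. For the other solvent, going from the gas phase to a conductor-like polarizable continuum model of acetonitrile at B3LYP-D3(BJ)/def2-SVP, in electronic energy, moves the barrier, counted from the reactant at its lowest located minimum, by 0.3 kcal/mol, which counts as about the same, and going from the gas phase to the SMD (solvation model based on density) continuum model of acetonitrile at B3LYP-D3(BJ)/def2-SVP, in electronic energy, moves the barrier, counted from the reactant at its lowest located minimum, by 0.3 kcal/mol, which counts as about the same.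

Where does the step lead? It ends with a reaction energy of -40.0 kcal/mol in electronic energy between the minima at the two ends of the path at ωB97M-V/def2-TZVP//B3LYP-D3(BJ)/def2-SVP in the gas phase. The product side also shows a reaction energy of -34.8 kcal/mol in electronic energy between the minima at the two ends of the path at B3LYP-D3(BJ)/def2-SVP in the gas phase. This step also has a reaction energy of -36.1 kcal/mol in electronic energy between the separate, relaxed molecules of the two sides at ωB97M-V/def2-TZVP//B3LYP-D3(BJ)/def2-SVP in the gas phase. The blind forecast of -38.0 kcal/mol for the reaction energy in electronic energy between the separate, relaxed molecules of the two sides at ωB97M-V/def2-TZVP//B3LYP-D3(BJ)/def2-SVP in the gas phase came out 1.9 kcal/mol too low, which counts as a hit.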